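In `CC(=O)[N-:6][N+:5](C)=[CH2:3]` the terminal carbon C3 is a bare methylene, the central nitrogen N5 bears a methyl group and a formal plus charge, and the terminal nitrogen N6 bears an acetyl group and a formal minus charge. C3 and N5 are joined by a double bond, N5 and N6 by a single bond. In `Fc1ccccc1[C:9]#[CH:7]` the triple bond runs between C7, which carries one hydrogen, and C9, which carries a phenyl ring with a fluorine on the ring carbon next to the point of attachment.

Which end of the one molecule meets which end of the other? The ends can be paired in two ways, and each pairing is a path of its own. The substituted carbon at carbon path is drawn as `CC(=O)[N-:6][N+:5](C)=[CH2:3].Fc1ccccc1[C:9]#[CH:7]>>CC(=O)[N:6]1[N:5](C)[CH2:3][C:9](c2ccccc2F)=[CH:7]1`: C3-C9 forms and N6-C7 forms, C3-N5 drops to a single bond, C7-C9 drops to a double bond, and the carbon with the fluorophenyl ring ends up bonded to the methylene carbon. The substituted carbon at nitrogen path is drawn as `CC(=O)[N-:6][N+:5](C)=[CH2:3].Fc1ccccc1[C:9]#[CH:7]>>CC(=O)[N:6]1[N:5](C)[CH2:3][CH:7]=[C:9]1c1ccccc1F`: here C3-C7 forms and N6-C9 forms, C3-N5 drops to a single bond, C7-C9 drops to a double bond, and the carbon with the fluorophenyl ring ends up bonded to the nitrogen that bears the acetyl group. The products, `CC(=O)N1C=C(c2ccccc2F)CN1C` and `CC(=O)N1C(c2ccccc2F)=CCN1C`, each hold a five-membered ring.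

Which pairing should come with the lower barrier? The forecaster reasoned that N6 would act as the nucleophilic end of the chain and C3 as its electrophilic end. It reasoned that the occupied and empty pi orbitals of the alkyne would concentrate at C7 because conjugation would spread density from C9 onto the ring and onto C7. The forecaster argued that pairing N6 with C7 and C3 with C9 would give the best orbital match. It thought that the other pairing would give poorer overlap and would place partial positive charge on the aryl-bearing carbon in an unfavourable orientation. The forecaster reasoned that the ring on C9 beside N6 would press the acetyl group and the fluorine against each other. It judged that the methylene carbon and the methyl group on N5 would leave a more open approach. The forecaster expected that the substituted carbon at carbon path would have the lower barrier.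

Unless something else is named, an energy here is an electronic energy at ωB97M-V/def2-TZVP on geometries from B3LYP-D3(BJ)/def2-SVP in the gas phase and a barrier is counted from the separated molecules. Concerning the two barriers, the blind forecast that the substituted carbon at carbon path would have the lower barrier does not hold: the barrier in electronic energy above the separated molecules at ωB97M-V/def2-TZVP//B3LYP-D3(BJ)/def2-SVP in the gas phase on the substituted carbon at carbon path, 9.4 kcal/mol, and that on the substituted carbon at nitrogen path, 8.6 kcal/mol, are about the same.

How far apart are the atoms that are to bond when each path reaches its saddle point? The optimised structure has C3-C9 at 2.25 Å and N6-C7 at 2.23 Å at the transition state of the substituted carbon at carbon path. For the rival pairing, the calculation finds C3-C7 at 2.07 Å and N6-C9 at 2.67 Å at the transition state of the substituted carbon at nitrogen path.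

With both saddle points in hand, how far apart do their energies lie? The barrier in electronic energy above the separated molecules at ωB97M-V/def2-TZVP//B3LYP-D3(BJ)/def2-SVP in the gas phase of the substituted carbon at nitrogen path and that of the substituted carbon at carbon path lie 0.8 kcal/mol apart, which counts as about the same. On the ranking of the two, the substituted carbon at nitrogen path and the substituted carbon at carbon path lie too close to name a winner.

The next question concerns the bonds themselves, and by bond order is meant the Wiberg bond order in the IAO basis, at B3LYP-D3(BJ)/def2-SVP. How much of the change has been made at the two saddle points? The mean share of their change in bond order that the two forming bonds have made at the transition state of the substituted carbon at carbon path, 27%, and that at the transition state of the substituted carbon at nitrogen path, 25%, are about the same. The transition state is early in both paths.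

Do the two new bonds of a path keep pace with each other? The synchronicity at the transition state of the substituted carbon at nitrogen path, 0.48, is smaller than that at the transition state of the substituted carbon at carbon path, 0.91. As for the individual bonds, at the transition state of the substituted carbon at nitrogen path, N6-C9 is less advanced than C3-C7.

What of the two rings at the far side of the saddle points? Computed for the two sides of each path, the reaction energy in electronic energy between the separate, relaxed molecules of the two sides at ωB97M-V/def2-TZVP//B3LYP-D3(BJ)/def2-SVP in the gas phase on the substituted carbon at nitrogen path, -62.4 kcal/mol, is higher than that on the substituted carbon at carbon path, -65.1 kcal/mol.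

One more comparison remains for the barriers, from the method of the geometries. In the calculation, the barrier in electronic energy above the separated molecules at B3LYP-D3(BJ)/def2-SVP in the gas phase on the substituted carbon at nitrogen path, 1.8 kcal/mol, is lower than that on the substituted carbon at carbon path, 5.5 kcal/mol.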